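`C[c:5]1[n:6][n:9][cH:7][n:3][n:1]1.C[C:11](C(F)(F)F)=[CH2:8]`

Two new bonds have to be made, C5-C8 and C7-C11, and seven existing bonds change their order, in the reaction as drawn: `C[c:5]1[n:6][n:9][cH:7][n:3][n:1]1.C[C:11](C(F)(F)F)=[CH2:8]>>C[C@@:5]12[N:6]=[N:9][C@@H:7]([N:3]=[N:1]1)[C@:11](C)(C(F)(F)F)[CH2:8]2`. The azine `Cc1nncnn1` is a six-membered ring of four nitrogen atoms and two carbon atoms, and its six ring bonds are all drawn alike. The alkene `C=C(C)C(F)(F)F` has one carbon-carbon double bond, with a methylene group at one end and two substituents at the other. The product `C[C@@]1(C(F)(F)F)C[C@]2(C)N=N[C@H]1N=N2` is a bicyclic cage that contains every atom of both reactants. As drawn, from left to right, this step is a Diels-Alder reaction of an azine with an alkene.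

The two carbon atoms of the azine ring are the reacting positions on that side. C5 carries a methyl group and has N1 and N6 as ring neighbours. C7 carries a single hydrogen and has N3 and N9 as ring neighbours. The two ring carbons thus differ by one substituent, a methyl group on C5 and a hydrogen on C7. The four nitrogen atoms carry no substituent. On the alkene, C8 is the methylene end, with two hydrogens and no other group. C11 is the substituted end: it carries a methyl group and a trifluoromethyl group, and it has no hydrogen. The three fluorine atoms sit on the carbon attached directly to C11.

The pairing of the ends is read from the labels. C5-C8 forms between the methyl-bearing ring carbon and the methylene end. C7-C11 forms between the hydrogen-bearing ring carbon and the end with the methyl and trifluoromethyl groups. Within the azine ring, C5-N1, C5-N6, N3-C7 and N9-C7 each drop to a single bond, while N1-N3 and N6-N9 each rise to a double bond. On the alkene side, C8-C11 drops to a single bond. Nothing is lost from the molecule, and no formal charge is drawn on any species. C5 and C7 end as the bridgeheads of the cage, and three bridges of two atoms link them: N1 and N3, N6 and N9, C8 and C11. C11 ends with four carbon neighbours: C7, C8, the methyl carbon and the trifluoromethyl carbon. C8 stays a methylene group, now bonded to C5 and C11.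

How far a bond has come means the share that it has made of its change in Wiberg bond order between the path's two ends; energies are electronic, at B3LYP-D3(BJ)/def2-SVP, in the gas phase, counted from the complex of the two partners. The step has a barrier of 19.1 kcal/mol and a reaction energy of -13.2 kcal/mol. The saddle point has C5-C8 at 2.11 Å (bond order 0.39) and C7-C11 at 2.18 Å (bond order 0.35). At the saddle point the two forming bonds have come 40% of their way on the mean; its class, 210 steps computed alike, has a median of 42%, with eight of ten from 39% to 44%: this step lies at the lower edge of that span, within a point of its end. Halved at the median of their reaction energies, -7.0 kcal/mol, these steps show a median of 41% at the saddle points of the more downhill half and of 43% in the other half: in this class the bonds have come less far at the saddle points of the more downhill steps; this step is of the more downhill half. Its class beside two others computed alike, in the order of their median reaction energies; each gives that median and the median of how far the bonds have come at the saddle points: a 1,3-dipolar cycloaddition of an azimine to an alkyne, 158 steps: -51.5 kcal/mol, 30%; a transfer of two hydrogens from formic acid to a carbonyl group, drawn as one step, 66 steps: -17.7 kcal/mol, 42%; this step's class, 210 steps: -7.0 kcal/mol, 42%. A next step of this step's class has 3 points to allow for around the class's median: eight of ten or more of its steps keep within that; less far the more downhill that next step is. For steps of this kind the more reliable ωB97M-V/def2-TZVP puts the reaction energy about 6 kcal/mol lower than B3LYP-D3(BJ)/def2-SVP does, which would make it about -19 kcal/mol for this step. At ωB97M-V/def2-TZVP the median reaction energy for this step's class would be about -13 kcal/mol in place of -7.0 kcal/mol.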